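Which bonds change in the step `C=[CH:5][CH2:8][C:2](O)=[O:6]>>C=[CH:5][O:6][C:2](O)=[CH2:8]`, what is its barrier in two kinds of calculation, and what is to be allowed for on a next step of its class?

The step has to make one bond and break another. C5-O6 forms. C8-C5 breaks. The steps of its class are taken from two public data sets and computed anew: those in which the same pattern of bonds between the same elements forms, breaks and changes in order.

The reactant is vinylacetic acid, a carboxylic acid with four carbon atoms in an open chain. Its terminal methylene carbon carries no label and is double-bonded to C5. C5 bears one hydrogen and is singly bonded to C8. C8 is a methylene carbon with two hydrogens, and it links C5 to the acid carbon C2. C2 carries a hydroxyl group, a single bond to C8 and a double bond to O6. O6 is the carbonyl oxygen and bears nothing else.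

The reacting atoms therefore stand in a chain in the order C5, C8, C2, O6, and the two ends of that chain are the atoms that join. C5 leaves C8 and binds O6, so the vinyl unit, C5 with its unlabelled methylene partner, passes from carbon to oxygen. That unit keeps its double bond and its hydrogens, and no hydrogen changes its atom anywhere in the step. At the saddle point C5, C8, C2 and O6 form a ring of four atoms.

The product is `C=[CH:5][O:6][C:2](=[CH2:8])O`. In it, C8-C2 rises to a double bond, which makes C8 a terminal methylene carbon. C2-O6 drops to a single bond, so O6 is an ether oxygen between C5 and C2, and C2 bears the hydroxyl group, O6 and the new methylene end.

Electronic energies in the gas phase, barriers from the minimum at the reactant end of the path; both levels on geometries from B3LYP-D3(BJ)/def2-SVP. Between B3LYP/def2-SVP and B3LYP-D3(BJ)/def2-SVP this step's barrier moves by -0.3 kcal/mol: from 91.5 kcal/mol to 91.2 kcal/mol. In its class, 241 steps computed alike, the same change comes to +0.3 kcal/mol in the median and to between -0.4 kcal/mol and +0.7 kcal/mol in eight of ten: this step lies inside that span. The class's median move, +0.3 kcal/mol, is small: what counts on a next step of this class computed alike is the allowance: the barrier at B3LYP/def2-SVP with the median added came within 0.7 kcal/mol of the barrier at B3LYP-D3(BJ)/def2-SVP in eight of ten or more of these steps. This step's own sum, 91.8 kcal/mol, misses its barrier at B3LYP-D3(BJ)/def2-SVP by 0.6 kcal/mol: within the allowance; taken as it is, the barrier at B3LYP/def2-SVP misses that at B3LYP-D3(BJ)/def2-SVP by 0.3 kcal/mol; this step is itself among the 241 steps counted.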